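The methyl member, as drawn: `C/[CH:8]=[CH:6]/C.Fc1cc(F)cc([C:5](=[O:2])[O:10][OH:7])c1>>C[C@@H:8]1[C@@H:6](C)[O:7]1.Fc1cc(F)cc([C:5]([OH:2])=[O:10])c1`. The cyanomethyl member, as drawn: `C/[CH:8]=[CH:6]/CC#N.Fc1cc(F)cc([C:5](=[O:2])[O:10][OH:7])c1>>C[C@@H:8]1[C@@H:6](CC#N)[O:7]1.Fc1cc(F)cc([C:5]([OH:2])=[O:10])c1`.

Taken from left to right as drawn, the one reaction is an epoxidation of an alkene by a peracid (the Prilezhaev reaction) and so is the other.

One change separates the two drawings: the group on C6 is a methyl group in the methyl member and a cyanomethyl group in the cyanomethyl member. In both members the left-hand side holds an alkene, with C8 double-bonded to C6, and a peracid built on a difluorophenyl ring bearing C5. C5 carries the carbonyl oxygen O2 and the peroxy oxygen O10, O10 is bonded to O7, and O7 carries H7. The right-hand side holds an epoxide and a carboxylic acid. The epoxide is a three-membered ring of C8, C6 and O7. In the acid, C5 carries O10 as its carbonyl oxygen and O2 as its hydroxyl oxygen, with the former H7 on O2. Three bonds are new on the right: C8-O7, C6-O7 and H7-O2. Two are gone: O7-H7 and O7-O10. C8-C6 drops to a single bond, C5-O2 drops to a single bond, and O10-C5 rises to a double bond. The changed group sits directly on C6, an atom whose bonds change: on the left on a carbon of the double bond, on the right on a carbon of the epoxide ring. In the cyanomethyl member its methylene carbon is the atom bonded to C6, and the cyano group sits on that methylene, outside the ring on the right.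

Right-hand side less left-hand side, taken between the separate, relaxed molecules of the two sides: that is either member's reaction energy; reaction energies are ranked with their signs, the more negative being the lower, and not ranked at 1.0 kcal/mol or less apart; at neither level is a structure relaxed again: reactants and products stand as optimised at B3LYP-D3(BJ)/def2-SVP; what is compared throughout is the electronic reaction energy in the gas phase. The methyl member has a reaction energy of -56.6 kcal/mol at M06-2X/def2-TZVP, the cyanomethyl member one of -55.5 kcal/mol: a difference of 1.1 kcal/mol, and the methyl member lies lower. At ωB97M-V/def2-TZVP, -53.5 kcal/mol is computed as the reaction energy of the methyl member, -52.6 kcal/mol as that of the cyanomethyl member; neither is named as the lower, since 0.9 kcal/mol is too close to call. The difference, the cyanomethyl member's reaction energy less the methyl member's, is itself a reaction energy: that of a formal exchange, the cyanomethyl member's reaction run forwards and the methyl member's run backwards. The shifts from M06-2X/def2-TZVP to ωB97M-V/def2-TZVP are +3.1 kcal/mol (the methyl member) and +2.9 kcal/mol (the cyanomethyl member); the difference was +1.1 kcal/mol and becomes +0.9 kcal/mol: a change of 0.2 kcal/mol. From 412 reactions of this class 570 pairs were formed and counted: 0.1 kcal/mol is the median size of a difference's change, 3.1 kcal/mol that of a reaction energy's shift; in eight pairs out of ten the change is 0.4 kcal/mol or less; a lower member can be named at M06-2X/def2-TZVP in 315 pairs: at ωB97M-V/def2-TZVP the same member is lower in 292, the other in none, and the call is too close in 23; this pair was itself counted. For one more pair from the class, carry the difference at M06-2X/def2-TZVP over unchanged; eight times out of ten the difference at ωB97M-V/def2-TZVP lies within 0.4 kcal/mol of that; of the 315 ranked pairs the ranking survives in 292; for a single reaction energy the median shift is 3.1 kcal/mol, two times the difference's 0.1 kcal/mol or more; the accuracy of either level is not what these counts test. The rule, applied to this pair, misses by 0.2 kcal/mol, within the 0.4 kcal/mol allowed; at M06-2X/def2-TZVP the lower reaction energy belongs to the methyl member; at ωB97M-V/def2-TZVP the call is too close.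

How often such an estimate holds was counted on some computed cases of the class; for further cases it may hold less often.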